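`C[Si:3](C)(C)[CH2:6][C:8](CC#N)=[O:7]`

Si3 carries three methyl groups and sits on the methylene carbon C6. C6 is joined to the carbonyl carbon C8, which bears the oxygen O7 and, on its other side, a methylene group with a cyano group on it. The reaction as drawn is `C[Si:3](C)(C)[CH2:6][C:8](CC#N)=[O:7]>>C[Si:3](C)(C)[O:7][C:8](CC#N)=[CH2:6]`. As drawn, from left to right, this step is a 1,3-shift of a silyl group from carbon to oxygen. Si3-O7 forms and Si3-C6 breaks, while C8-O7 drops to a single bond and C6-C8 rises to a double bond.

From these structures the forecaster pictured silicon, C6, C8 and O7 all engaged at once in one cyclic arrangement. The forecaster reasoned that silicon should readily expand its coordination. A lone pair on O7 would then reach silicon first and build a partial bond. Si3-C6 would stay largely intact at that stage and would lengthen only afterwards. Si3-O7 was thus expected to change before Si3-C6. The forecaster expected the path to run in two stages, with oxygen arriving at silicon and then carbon leaving. The forecaster reasoned that a silicon-oxygen bond should be much stronger than a silicon-carbon bond, so the step would run strongly downhill. That should argue against a late transition state. The forecaster thought the tight cyclic arrangement would keep it from being very early, and it concluded that the transition state would be central. The forecaster guessed a barrier height for this shift from the same picture.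

Now the energies. What follows is electronic energy at B3LYP-D3(BJ)/def2-SVP in the gas phase wherever nothing else is named, with each barrier counted from the minimum at the reactant end of the path. Bond orders are Wiberg bond orders in the IAO basis and charges are IAO charges. The atoms to watch are Si3, O7 and C6, and at 2% of the stretch of the path in which the bonds change the electronic energy at B3LYP-D3(BJ)/def2-SVP in the gas phase is 14.3 kcal/mol above the minimum at the reactant end of the path, with Si3-O7 at 2.52 Å (bond order 0.07), Si3-C6 at 1.96 Å (0.76).

Where does the transition state lie? The transition state comes at 51% of the stretch of the path in which the bonds change. Back to Si3-O7 and Si3-C6: at 51% of the stretch of the path in which the bonds change the electronic energy at B3LYP-D3(BJ)/def2-SVP in the gas phase is 35.8 kcal/mol above the minimum at the reactant end of the path, with Si3-O7 at 2.05 Å (bond order 0.35), Si3-C6 at 2.32 Å (0.34). The point at 51% of that stretch is not the path's end: its energy stands 45.4 kcal/mol above the minimum at the product end of the path. The calculation gives a reaction energy of -9.6 kcal/mol in electronic energy between the minima at the two ends of the path at B3LYP-D3(BJ)/def2-SVP in the gas phase.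

How high is the climb? It comes out as a 32.3 kcal/mol barrier in electronic energy above the minimum at the reactant end of the path at ωB97M-V/def2-TZVP//B3LYP-D3(BJ)/def2-SVP in the gas phase. The path's own figure is a 35.8 kcal/mol barrier in electronic energy above the minimum at the reactant end of the path at B3LYP-D3(BJ)/def2-SVP in the gas phase. The blind forecast of 27.0 kcal/mol for the barrier in electronic energy above the minimum at the reactant end of the path at B3LYP-D3(BJ)/def2-SVP in the gas phase came out 8.8 kcal/mol too low.

Do Si3-O7 and Si3-C6 change together or one after the other? The blind forecast that Si3-O7 would change before Si3-C6 along the path has the numbers leaning against it: they put Si3-C6 ahead, though not by enough on every measure for a firm call. Si3-O7 reaches half of its change at 54% of the stretch of the path in which the bonds change, and Si3-C6 reaches half of its change at 47% of that stretch.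

The blind forecast that the path would run in two stages does not hold: the path has a single stage. For the position of the saddle point, the blind forecast that the transition state would be central holds: judged by how far the bond changes have come at the transition state, 53% on average (under 40% early, over 60% late), the transition state is central; the per cent of the stretch says where it lies on the way, which is another measure.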